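The forecaster in this case had the drawn structures, the list of bonds that change, the level and the medium; it had no number from the calculation, neither an energy nor a length. The reaction as drawn is `C[C@@:9]1(c2ncco2)[CH:3]=[CH:2][CH2:6][S:8]1(=O)=O>>C/[C:9](c1ncco1)=[CH:3]/[CH:2]=[CH2:6].O=[S:8]=O`. As drawn, from left to right, this step is a cheletropic loss of sulfur dioxide from a 3-sulfolene to a diene.

The five-membered ring of `C[C@@:9]1(c2ncco2)[CH:3]=[CH:2][CH2:6][S:8]1(=O)=O` holds S8, C9, C3, C2 and C6, with a drawn double bond between C3 and C2 and two oxygens on S8. C6 is a methylene. C9 is a quaternary carbon that carries a methyl group and an oxazole ring. Both C9-S8 and C6-S8 break, and S8 leaves with its two oxygens as `O=S=O`. In the diene `[CH2:6]=[CH:2]/[CH:3]=[C:9](/C)c1ncco1`, C9-C3 and C2-C6 are drawn as double bonds, and C3-C2 drops to a single bond. The drawings leave open what the climb costs and what the saddle point looks like.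

The forecaster pictured both carbon-sulfur bonds breaking in one transition state. The forecaster reasoned that the two bonds would differ. It expected C6-S8 to break with only the usual help of the developing allylic system. The forecaster reasoned that the polarised or radical-like character emerging at C9 would be stabilised by the methyl group and by conjugation with the oxazole ring. It expected C9-S8 to be stretched further than C6-S8 at the transition state. The forecaster argued that this tertiary conjugated bond should be the weaker one, and that the substitution should lower the barrier. The forecaster reasoned that both bonds would be only partly broken at the transition state, and that the diene would be only partly formed. It concluded that the saddle point should lie about midway along the path.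

The calculation can now be taken one item at a time, beginning with geometry. At C9 the optimised structures have C9-S8 at 1.91 Å at the reactant end of the path and C9-S8 at 2.51 Å at the transition state. The forecast of 2.55 Å for C9-S8 came out 0.04 Å too long, which counts as a hit. The methylene side shows C6-S8 at 1.84 Å at the reactant end of the path and C6-S8 at 2.23 Å at the transition state. The forecast of 2.25 Å for C6-S8 came out 0.02 Å too long, which counts as a hit. Set side by side, C6-S8 at the transition state, 2.23 Å, is shorter than C9-S8, 2.51 Å.

Electronic structure comes next, and here by bond order is meant the Wiberg bond order in the IAO basis, by charge the IAO charge, at B3LYP-D3(BJ)/def2-SVP. The breaking bonds show a C9-S8 bond order of 0.22 at the transition state and a C6-S8 bond order of 0.40. The carbon framework shows a C9-C3 bond order of 1.31, a C2-C6 bond order of 1.33 and a C3-C2 bond order of 1.54. Sulfur carries a charge of 1.87 e on S8 at the reactant end of the path and a charge of 1.48 e on S8 at the transition state. Expressed as progress, C9-S8 stands at 68% of its change in bond order, and C6-S8 stands at 47% of its change in bond order. On average the two breaking bonds stand at 58% of their change in bond order, and the calculation adds a synchronicity of 0.82 at the transition state. The path has a single stage. On the place of the saddle point along that path, the blind forecast that the transition state would be central holds: the saddle point is central.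

The energies remain, and for these barriers are counted from the minimum at the reactant end of the path; unless something else is named they are given in electronic energy, in the gas phase, at ωB97M-V/def2-TZVP//B3LYP-D3(BJ)/def2-SVP. For the whole step the calculation yields a reaction energy in electronic energy between the minima at the two ends of the path at ωB97M-V/def2-TZVP//B3LYP-D3(BJ)/def2-SVP in the gas phase that comes to 12.4 kcal/mol. The climb itself is a barrier in electronic energy above the minimum at the reactant end of the path at ωB97M-V/def2-TZVP//B3LYP-D3(BJ)/def2-SVP in the gas phase that comes to 32.7 kcal/mol. The blind forecast of 29.0 kcal/mol for the barrier in electronic energy above the minimum at the reactant end of the path at ωB97M-V/def2-TZVP//B3LYP-D3(BJ)/def2-SVP in the gas phase came out 3.7 kcal/mol too low.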